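`C[C@H:1]1[CH:9]=[C:2](c2ccc(C#N)cc2)[CH2:8][C:5]1=[O:3]>>C/[CH:1]=[CH:9]/[C:2](c1ccc(C#N)cc1)=[CH2:8].[C-:5]#[O+:3]`

`C[C@H:1]1[CH:9]=[C:2](C=O)[CH2:8][C:5]1=[O:3]>>C/[CH:1]=[CH:9]/[C:2](C=O)=[CH2:8].[C-:5]#[O+:3]`

As drawn, from left to right, either reaction is a cheletropic loss of carbon monoxide from a cyclic ketone to a diene.

The single change between the two structures is the group on C2: a 4-cyanophenyl ring in the 4-cyanophenyl member, a formyl group in the formyl member. The rest of the two structures is identical. Each reactant is a five-membered cyclic ketone with one carbon-carbon double bond in the ring. The carbonyl carbon C5, which holds O3, is bonded to C1 and to C8. C1 is a stereocentre carrying a methyl group and one hydrogen, and C8 is a methylene. C9 and C2 are the two ends of the ring double bond, with C9 joined to C1 and C2 joined to C8.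

In both members two bonds break, C1-C5 and C8-C5, and no bond forms between atoms that were apart. C9-C2 drops to a single bond, while C1-C9 and C2-C8 each rise to a double bond and C5-O3 rises to a triple bond. The changed group therefore sits on an atom with no bond made or broken, though both of its ring bonds change order. C2 stands next to C8, which loses its bond to C5, and two bonds away from C5 itself.

The products are carbon monoxide, made up of C5 and O3, and an open-chain diene with its carbons in the order C1, C9, C2, C8. In that diene the methyl group stays on C1, C8 is a terminal methylene, and the member's own group stays on C2.

The geometries come from B3LYP-D3(BJ)/def2-SVP for both kinds of energy, the harmonic frequencies from the same level; gaps of 1.0 kcal/mol or less are left uncalled; all barriers here come from one level, B3LYP-D3(BJ)/def2-SVP, in the gas phase; the zero of both barriers is the reactant at its lowest located minimum; zero-point-corrected means that the zero-point energy of the harmonic vibrations is added to the electronic energy. In electronic energy the barrier is 52.4 kcal/mol for the 4-cyanophenyl member and 49.6 kcal/mol for the formyl member, a gap of 2.8 kcal/mol with the formyl member as the lower. In the zero-point-corrected energy the calculation gives 49.7 kcal/mol for the 4-cyanophenyl member and 47.0 kcal/mol for the formyl member: the two lie 2.7 kcal/mol apart, and the formyl member has the lower barrier. Between electronic energy and the zero-point-corrected energy the two barriers move by -2.7 kcal/mol (the 4-cyanophenyl member) and -2.6 kcal/mol (the formyl member); with its sign, as the formyl member's barrier less the 4-cyanophenyl member's, the gap reads -2.8 kcal/mol and then -2.7 kcal/mol: a move of 0.1 kcal/mol. For the 320 pairs counted in this class, which 264 reactions make up, barriers move by 2.6 kcal/mol in the median, gaps by 0.1 kcal/mol, each taken without its sign; in eight of ten pairs the gap moves by 0.2 kcal/mol at most; among the 131 pairs with a called gap in electronic energy the order is the same in the zero-point-corrected energy for 125, the other way round for none and too close to call for 6; the count takes in this pair too. For a further pair of this class, carry the gap over from electronic energy to the zero-point-corrected energy unchanged and allow 0.2 kcal/mol, which covers eight cases of ten; the barriers themselves move at least twice as far: 2.6 kcal/mol in the median against 0.1 kcal/mol; how true the harmonic treatment is lies outside these numbers. For this pair the gap's move is 0.1 kcal/mol: within the 0.2 kcal/mol that covers eight cases of ten; and the order stands: the lower barrier is the formyl member's in electronic energy and in the zero-point-corrected energy.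

How often such an estimate holds was counted on some computed cases of the class; for further cases it may hold less often.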